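What sits on the reacting atoms? In the diene `[CH2:4]=[CH:3]/[CH:1]=[CH:6]/SC` a methylthio group stands on C6, and the other end, C4, is an unsubstituted methylene carbon. In the aldehyde `COC[CH:8]=[O:9]` the carbonyl carbon C8 bears a methoxymethyl group, and O9 is the carbonyl oxygen.

What has to happen? C6-C8 forms and C4-O9 forms, which gives the ring of `COC[C@@H:8]1[O:9][CH2:4][CH:3]=[CH:1][C@@H:6]1SC`. Inside the diene, C1-C3 rises to a double bond, while C6-C1 drops to a single bond, as do C3-C4 and C8-O9. At the transition state the reacting atoms form a ring of six atoms, and the approach is endo.

How hard should this be? The forecaster reasoned that the methylthio group pushes electron density toward C6 (probably a mistake, since such a pi donor pushes it mainly toward C1 and the far end, C4) and that C8 is the electrophilic end of the aldehyde. It thought that the methoxymethyl group sharpens this slightly. Without an acid catalyst, the carbonyl group was expected to be a reluctant partner, since the forecaster judged its pi bond to be strong. The step should release energy, the forecaster argued, since two pi bonds are traded for two sigma bonds. That release was expected to stay short of an all-carbon case.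

To put values on this a convention is needed: energies are given in electronic energy at ωB97M-V/def2-TZVP//B3LYP-D3(BJ)/def2-SVP in the gas phase, unless something else is named, and a barrier is counted from the separated molecules. For the saddle point the calculation finds a 25.0 kcal/mol barrier in electronic energy above the separated molecules at ωB97M-V/def2-TZVP//B3LYP-D3(BJ)/def2-SVP in the gas phase. The blind forecast of 24.0 kcal/mol for the barrier in electronic energy above the separated molecules at ωB97M-V/def2-TZVP//B3LYP-D3(BJ)/def2-SVP in the gas phase came out 1.0 kcal/mol too low, which counts as a hit. On the energy of the whole step, the blind forecast of -20.0 kcal/mol for the reaction energy in electronic energy between the separate, relaxed molecules of the two sides at ωB97M-V/def2-TZVP//B3LYP-D3(BJ)/def2-SVP in the gas phase came out 9.6 kcal/mol too high.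

What happens as the kind of energy changes? With vibrations in their ground state included, the same saddle point shows a 27.6 kcal/mol barrier in electronic energy with zero-point energy above the separated molecules at ωB97M-V/def2-TZVP//B3LYP-D3(BJ)/def2-SVP in the gas phase. The enthalpy of activation is the enthalpy of the transition state minus that of the starting point, thermal terms included. Here it comes out as a 26.4 kcal/mol barrier in enthalpy above the separated molecules at ωB97M-V/def2-TZVP//B3LYP-D3(BJ)/def2-SVP in the gas phase. The free energy is another matter: going from electronic energy to free energy (harmonic, 1 atm) at B3LYP-D3(BJ)/def2-SVP in the gas phase raises the barrier, counted from the separated molecules, by 16.3 kcal/mol. Treating the low modes after Grimme and moving to the other standard state leaves a 39.9 kcal/mol barrier in free energy (low modes after Grimme, 1 M) above the separated molecules at ωB97M-V/def2-TZVP//B3LYP-D3(BJ)/def2-SVP in the gas phase.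

From where is the count taken? The two partners can form a complex, and from that zero the computed climb is a 29.3 kcal/mol barrier in electronic energy above the complex of the two partners at ωB97M-V/def2-TZVP//B3LYP-D3(BJ)/def2-SVP in the gas phase.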